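Only what the drawings show can be taken on trust at the start, so the drawings come first. The reactant is `COC(OC)[C:9](=[CH2:5])[CH2:3][N+:1](C)(C)[O-:7]`. Its nitrogen N1 has four neighbours: two methyl groups, the oxygen O7 and the methylene carbon C3. N1 bears a formal positive charge and O7 a formal negative one. C3 is joined to C9, and C9 carries a dimethoxymethyl group and a double bond to the methylene end C5. O7 and C5 are therefore linked through the chain of N1, C3 and C9.

The product is `COC(OC)[C:9]([CH2:5][O:7][N:1](C)C)=[CH2:3]`. Here O7 is bonded to C5, N1 keeps its two methyl groups and remains bonded to O7, and the double bond lies between C9 and C3. The formal charges are gone, and the dimethoxymethyl group stays on C9 in both drawings.

Comparing the two drawings bond by bond gives the list of changes. C5-O7 forms. C3-N1 breaks. C9-C3 rises to a double bond. C5-C9 drops to a single bond.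

That is as far as the drawings go, and a sceptic has several things left to ask. How high is the barrier? Where on the path does the transition state lie? Do C5-O7 and C3-N1 change together, or one after the other? And where does the product end lie in energy against the reactant end?

Each answer depends on what its numbers mean, and two conventions have to be stated for that. The level is B3LYP-D3(BJ)/def2-SVP in the gas phase and the energies are given in electronic energy, unless something else is named; a barrier is counted from the minimum at the reactant end of the path. Charges are IAO charges and bond orders are Wiberg bond orders in the IAO basis.

On the path, the quantities to watch are the distance between C5 and O7 and the distance between C3 and N1, each with its bond order. Take a point on the climb, with the energy alongside them. At 24% of the stretch of the path in which the bonds change the electronic energy at B3LYP-D3(BJ)/def2-SVP in the gas phase is 6.2 kcal/mol above the minimum at the reactant end of the path, with C5-O7 at 2.43 Å (bond order 0.15), C3-N1 at 1.92 Å (0.55).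

Next comes the top of the path, and the sceptic needs its position stated in two ways: by its place along the stretch of changing bonds, and by the progress of the bond changes themselves. The transition state comes at 50% of the stretch of the path in which the bonds change. Judged by how far the bond changes have come, the transition state is central.

How much energy does it take to reach that point? In the calculation, the climb to the transition state amounts to an 8.7 kcal/mol barrier in electronic energy above the minimum at the reactant end of the path at B3LYP-D3(BJ)/def2-SVP in the gas phase. Right beside it stands a 19.1 kcal/mol barrier in electronic energy above the minimum at the reactant end of the path at ωB97M-V/def2-TZVP//B3LYP-D3(BJ)/def2-SVP in the gas phase.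

The question of timing is still open, and the drawings cannot settle it. Is there any intermediate stop on the way, or does the whole change run as a single passage? Along the path the bonds change in one stage. Within that passage, which of the two bonds moves ahead of the other? Along the path C5-O7 lags behind C3-N1. How wide is the gap between them? To judge that, each bond's midway mark has to be located. C3-N1 reaches half of its change at 37% of the stretch of the path in which the bonds change, and C5-O7 reaches half of its change at 61% of that stretch.

One place remains to inspect: the product end of the path, with the same pair of distances in view and the energy set against the reactant end. At 100% of the stretch of the path in which the bonds change the electronic energy at B3LYP-D3(BJ)/def2-SVP in the gas phase is 4.6 kcal/mol below the minimum at the reactant end of the path, with C5-O7 at 1.48 Å (bond order 0.89), C3-N1 at 2.61 Å (0.04).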